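`CC(=O)/[CH:6]=[N+:1](\C)[CH2-:2].C[CH:8]=[CH2:5]>>CC(=O)[C@H:6]1[N:1](C)[CH2:2][C@H:8](C)[CH2:5]1`

`CC(=O)/[CH:6]=[N+:1](\C)[CH2-:2].N#CC[CH:8]=[CH2:5]>>CC(=O)[C@H:6]1[N:1](C)[CH2:2][C@H:8](CC#N)[CH2:5]1`

As drawn, from left to right, either reaction is a 1,3-dipolar cycloaddition of an azomethine ylide to an alkene.

The single change between the two drawings is the group on C8 of the alkene: a methyl group in the methyl member, a cyanomethyl group in the cyanomethyl member. That makes the alkene propene in the methyl member and allyl cyanide in the cyanomethyl member. In each, the double bond runs from C8 to C5, a bare methylene end. Both members use one ylide. Its N1 carries a methyl group and the formal positive charge. N1 is double-bonded to C6, which holds an acetyl group and one hydrogen, and single-bonded to C2, a methylene end with the formal negative charge. In both reactions, two new bonds form, C6-C5 and C2-C8, and no single bond breaks. C5-C8 and N1-C6 each drop to a single bond. The changed group stands directly on C8, a reacting atom that takes on the new bond to C2. In the cyanomethyl group, a methylene carbon links C8 to the cyano group. Each product is a neutral pyrrolidine, a five-membered ring with one nitrogen. Its ring runs through N1, C2, C8, C5 and C6, with the acetyl group on C6 and the methyl group on N1.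

The numbers compared are electronic energies in the gas phase; a barrier means, for both members, the height above the separated molecules; two barriers that lie 1.0 kcal/mol or less apart count as too close to call; the geometries come from B3LYP-D3(BJ)/def2-SVP for both levels.

At M06-2X/def2-TZVP one finds a barrier of 5.3 kcal/mol for the methyl member and of 2.3 kcal/mol for the cyanomethyl member: the two lie 3.0 kcal/mol apart, and the cyanomethyl member has the lower barrier.

The methyl member comes to a barrier of 5.0 kcal/mol at ωB97M-V/def2-TZVP, the cyanomethyl member to one of 2.0 kcal/mol, a gap of 3.0 kcal/mol with the cyanomethyl member as the lower.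

The methyl member's barrier moves by -0.3 kcal/mol from M06-2X/def2-TZVP to ωB97M-V/def2-TZVP, the cyanomethyl member's by -0.3 kcal/mol; the gap, the cyanomethyl member's barrier less the methyl member's, stays at -3.0 kcal/mol: no move, to the tenth.

Taking the counted pairs of the class together, 93 pairs of 110 reactions, the median size of a barrier's move is 0.2 kcal/mol, that of a gap's move 0.2 kcal/mol; 0.4 kcal/mol or less holds for eight of ten gaps; the order that is called at M06-2X/def2-TZVP, in 60 pairs, stands at ωB97M-V/def2-TZVP in 56, is turned round in none and is too close to call in 4; this pair is one of those counted.

For a further pair of this class, what the gap is at M06-2X/def2-TZVP serves as the estimate at ωB97M-V/def2-TZVP, and 0.4 kcal/mol is what eight of ten keep within; a single barrier moves no further here than a gap: 0.2 kcal/mol in the median against 0.2 kcal/mol; these numbers are on the change of level alone, not on how true either level is.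

With 0.0 kcal/mol, the move of this pair's gap lies within the 0.4 kcal/mol that eight of ten keep; the order of the two holds, with the cyanomethyl member the lower at M06-2X/def2-TZVP as at ωB97M-V/def2-TZVP.

How often such an estimate holds was counted on some computed cases of the class; for further cases it may hold less often.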